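In `FC(F)(F)[C:4]#[N+:2][O-:5].c1coc([C:8]2=[CH:3]CCC2)n1>>FC(F)(F)[C:4]1=[N:2][O:5][C@H:3]2CCC[C@@:8]12c1ncco1`, a trifluoromethyl group sits on C4, the carbon end of a linear chain of C4, N2 and O5, in which N2 carries a formal positive charge and O5 a formal negative charge. On the other side, an oxazole ring sits on C8 of a five-membered carbocycle; C8 is double-bonded to C3, which carries one hydrogen. Partner A is `[O-:5][N+:2]#[C:4]C(F)(F)F`, which bears N2, C4 and O5, and partner B is `[CH:3]1=[C:8](c2ncco2)CCC1`, which bears C3 and C8. The step drawn here, read from left to right, is a 1,3-dipolar cycloaddition of a nitrile oxide to an alkene. Two bonds form, C4-C8 and O5-C3, and a new five-membered ring closes through C4, N2, O5, C3 and C8. C8-C3 drops to a single bond, and C4-N2, drawn triple on the left, is drawn double on the right. Several questions are open. How far have the new bonds come at the transition state, and where does that point lie between reactants and product? Which partner gives electrons? What does it cost to bend each partner into shape, and how high is the barrier?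

By bond order is meant the Wiberg bond order in the IAO basis, by charge the IAO charge, at B3LYP-D3(BJ)/def2-SVP. The optimised transition state has 2.27 Å for C4-C8 and 2.31 Å for O5-C3 at the transition state. The closed ring has C4-C8 at 1.52 Å at the product end of the path and O5-C3 at 1.46 Å. In terms of bond order, the bond order of C4-C8 at the transition state, 0.26, and that of O5-C3, 0.22, are about the same, and the two forming bonds have made 26% of their change in bond order on average at the transition state. The bonds of the original framework stand at C4-N2 with a bond order of 2.08, C8-C3 with a bond order of 1.51 and O5-N2 with a bond order of 1.45. The saddle point is early, and the path runs in one stage.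

Which direction does the electron flow take? The gap from the HOMO of partner B to the LUMO of partner A at B3LYP-D3(BJ)/def2-SVP, 5.1 eV, is smaller than the gap from the HOMO of partner A to the LUMO of partner B at B3LYP-D3(BJ)/def2-SVP, 7.3 eV, and partner B has given up 0.09 e of charge at the transition state.

Energies come next, and what follows is electronic energy at ωB97M-V/def2-TZVP on geometries from B3LYP-D3(BJ)/def2-SVP in the gas phase, with each barrier counted from the separated molecules, wherever nothing else is named. What does the bending cost? The electronic distortion energy of partner B at B3LYP-D3(BJ)/def2-SVP in the gas phase, 5.9 kcal/mol, is smaller than that of partner A, 19.4 kcal/mol. Next comes an electronic interaction energy of -18.8 kcal/mol between the two distorted partners at the transition state at B3LYP-D3(BJ)/def2-SVP in the gas phase. How high is the climb from the separated partners? The calculation gives an 11.7 kcal/mol barrier at ωB97M-V/def2-TZVP//B3LYP-D3(BJ)/def2-SVP in the gas phase, in electronic energy, above the separated molecules. Where does the step end? It closes with a -55.6 kcal/mol reaction energy at ωB97M-V/def2-TZVP//B3LYP-D3(BJ)/def2-SVP in the gas phase, in electronic energy, between the separate, relaxed molecules of the two sides.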